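Here is the step as drawn: `c1ccncc1Sc1nc(OC)c2c(n1)[nH]c(c2[CH:3]=[O:11])CC.[C@@H]1([C:8]([OH:7])=O)CCC[N:2]1/[CH:1]=[CH:6]\C>>c1(nc2c(c(c(CC)[nH]2)[C@@H:3]([C@H:6](C)/[CH:1]=[N+:2]2/CCC[C@H]2[C:8]([O-:7])=O)[OH:11])c(n1)OC)Sc1cccnc1`. I read the left side. C3 is an aldehyde carbon, double-bonded to O11 and attached to the fused ring system that carries the ethyl group. C6 bears a methyl group and is double-bonded to C1. C1 is bonded to N2, the ring nitrogen. The ring carbon next to N2 bears the acid group, with C8 as its carbon and H7 on O7.

Now the right side. Two bonds form: C3-C6 and O11-H7. H7-O7 breaks. C1-C6 becomes a single bond, N2-C1 becomes a double bond, and C3-O11 drops to a single bond. N2 carries a positive formal charge and O7 a negative one.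

The drawing shows an addition of a proline enamine to an aldehyde.

What is the barrier? How far does it move when I change the kind of energy? How far when I change the zero?

I need an energy now. For that, barriers start from the isolated molecules, as gas-phase electronic energy, save where noted. Both geometries and energies are those of OrbMol v2, which is a neural network potential. The computation gives a 9.2 kcal/mol barrier above the separated molecules, in electronic energy. The path began from one starting conformer.

I take the kind of energy next, going from the bare electronic energy to free energy. In the treatment of low modes after Grimme, each vibration's entropy lies between that of a harmonic oscillator and that of a free rotor, the softer the vibration the closer to the rotor, while zero-point energy and enthalpy stay harmonic. On the scale of free energy (298 K, 1 atm, low modes after Grimme), the barrier from the separated molecules is 14.8 kcal/mol above its value in electronic energy. The saddle point now carries a 24.0 kcal/mol barrier above the separate molecules, in free energy.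

From where do I count? Two partners give me two zeros. Counting from the complex of the two partners instead of the isolated molecules adds 10.6 kcal/mol to the electronic barrier. The same saddle point then carries a 19.8 kcal/mol barrier above the complex of the two partners, in electronic energy. Beside it stands a 19.7 kcal/mol barrier above the complex of the two partners, in free energy.

Now the product. The calculation shows a reaction energy that comes to 4.8 kcal/mol from the first minimum to the last (a count that starts at the reactant complex), in electronic energy. The potential aims to copy ωB97M-V/def2-TZVPD. To agree with DFT on like steps, the energy of the saddle point was lowered by three tenths of a kcal/mol. Zero-point energy is missing from the electronic energies, and a hydrogen moves in this step.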